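`C[C:6]([CH3:7])=[C:8](C)[CH-:5][N+:1]#[C:10]c1ccccc1>>C[C:6](=[CH2:7])/[C:8](C)=[CH:5]\[N:1]=[CH:10]\c1ccccc1`

`C[C:6]([CH3:7])=[C:8](C)[CH-:5][N+:1]#[C:10]C#N>>C[C:6](=[CH2:7])/[C:8](C)=[CH:5]\[N:1]=[CH:10]\C#N`

Read from left to right, both reactions drawn here are of one class: each is a [1,6] shift of hydrogen from a methyl group, cis to the dipole on the far carbon of the vinyl group, to the nitrile carbon of a C-vinyl nitrile ylide, giving a 2-azatriene.

Same in both members: the ylide frame and every bond change along it. C5 carries the formal minus charge and is bonded to N1, which carries the formal plus charge and is triple-bonded to C10. On its other side C5 is bonded to C8, which bears a methyl group and is double-bonded to C6. C6 bears a methyl group of its own and also C7, a methyl carbon holding H7. H7 passes from C7 to C10 in one step: H7-C7 breaks and H7-C10 forms. Along the chain the double bonds shift as well: C7-C6 rises to a double bond, C6-C8 drops to a single bond, C8-C5 rises to a double bond. The one thing changed is the group on C10, the very atom that takes up H7: a phenyl group in the phenyl member, a cyano group in the cyano member. Each product is neutral, with double bonds at C7-C6 and C8-C5 and another between N1 and C10, and with C10 holding the former H7 beside its phenyl or cyano group.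

A gap is called only where it is larger than 1.0 kcal/mol; each structure is the one optimised in the gas phase, with the solvent model added by a single-point calculation; either member's barrier starts from the reactant at its lowest located minimum; all barriers here are electronic energies from one level, B3LYP-D3(BJ)/def2-SVP. In the gas phase the barrier is 11.5 kcal/mol for the phenyl member and 13.9 kcal/mol for the cyano member, a gap of 2.4 kcal/mol with the phenyl member as the lower. The barriers in a conductor-like polarizable continuum model of acetonitrile are 12.7 kcal/mol for the phenyl member and 15.4 kcal/mol for the cyano member; the gap is 2.7 kcal/mol, and the lower barrier is the phenyl member's. Going from the gas phase to the conductor-like model of acetonitrile, the barrier of the phenyl member moves by +1.2 kcal/mol, that of the cyano member by +1.5 kcal/mol; with its sign, as the cyano member's barrier less the phenyl member's, the gap reads +2.4 kcal/mol and then +2.7 kcal/mol: a move of 0.3 kcal/mol. For the 123 pairs counted in this class, which 113 reactions make up, the same change of medium moves a barrier by 1.1 kcal/mol in the median and a pair's gap by 0.2 kcal/mol, sizes without sign; eight of ten gaps move by 0.6 kcal/mol or less; of the 40 pairs with a called gap in the gas phase the order is the same in the conductor-like model of acetonitrile for 33, the other way round for none and too close to call for 7; this pair is among those counted. With a further pair of the class in view, the gap in the gas phase stands for the gap in the conductor-like model of acetonitrile, give or take 0.6 kcal/mol in eight cases of ten; the barriers themselves move at least twice as far: 1.1 kcal/mol in the median against 0.2 kcal/mol; none of these numbers says how accurate the continuum model is. This pair's own move of the gap, 0.3 kcal/mol, lies within the 0.6 kcal/mol that covers eight cases of ten; the pair's order holds: the phenyl member has the lower barrier in the gas phase and in the conductor-like model of acetonitrile.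

How often such an estimate holds was counted on some computed cases of the class; for further cases it may hold less often.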